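In `C=CC[N+:5](=[CH2:6])[O-:9].C1CC1[CH:2]=[CH2:3]>>C=CC[N:5]1[CH2:6][CH2:3][C@H:2](C2CC2)[O:9]1`, an allyl group sits on the nitrogen N5 of the one molecule, and a cyclopropyl ring sits on C2 of the other.

The step drawn here, read from left to right, is a 1,3-dipolar cycloaddition of a nitrone to an alkene.

What is each molecule? The nitrone is `C=CC[N+:5](=[CH2:6])[O-:9]`: N5 bears the formal positive charge and O9 the formal negative charge, with N5 double-bonded to the methylene carbon C6 and single-bonded to O9. The alkene is `[CH2:3]=[CH:2]C1CC1`: C3 is its methylene end, C2 carries one hydrogen and the cyclopropyl ring, and C3-C2 is the double bond.

Which bonds change? Two bonds form. C6-C3 joins the methylene end of the nitrone to the methylene end of the alkene, and O9-C2 joins the oxygen to the carbon with the cyclopropyl ring. C6-N5 drops to a single bond, and C3-C2 drops to a single bond.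

What is new in the product? `C=CC[N:5]1[CH2:6][CH2:3][C@H:2](C2CC2)[O:9]1` holds a new five-membered ring with nitrogen and oxygen as neighbours. N5 and O9 are now neutral, N5 with its allyl group, and C2 is a stereocentre bearing the cyclopropyl ring and one hydrogen.

In this class two molecules meet at the saddle point; its barriers here are measured from the separated molecules, at B3LYP-D3(BJ)/def2-SVP, on that level's own geometries and harmonic frequencies, each gas ideal at 1 atm, 298.15 K. From electronic to Gibbs free energy a barrier adds three changes: zero-point energy, thermal enthalpy, and entropy times minus the temperature. This step's barrier: 6.4 kcal/mol in electronic energy, 20.2 kcal/mol in free energy; the correction is +13.8 kcal/mol. At the saddle point the two partners travel and tumble as one body; the free motion that is lost shows in the entropy term, +13.0 kcal/mol by itself. Over 318 counted steps of the class: a median correction of +14.6 kcal/mol, +13.6 kcal/mol to +15.5 kcal/mol for four in five; this step's correction lies inside that range. A margin of 1.0 kcal/mol around the electronic barrier plus 14.6 kcal/mol took in at least four in five of these steps: keep it for a further step. This step's own sum, 21.0 kcal/mol, misses the computed 20.2 kcal/mol by 0.8 kcal/mol: inside the margin.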